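`CCO[C@@H:5]([CH:1]=[CH2:7])[O:2][C:4]#[N:8]`

N8-C7 forms and O2-C5 breaks, and those are the two bonds to make and break in this step. The starting material is `CCO[C@@H:5]([CH:1]=[CH2:7])[O:2][C:4]#[N:8]`, a small open-chain molecule with one stereocentre, at C5. That carbon carries four different things: a hydrogen, an ethoxy group, the vinyl group made of C1 and C7, and O2. O2 in turn carries the cyano group, with C4 triple-bonded to N8. Read along the chain, the six atoms N8, C4, O2, C5, C1 and C7 are linked in a row, and the two ends of that row are the atoms that meet. C7 is a methylene end with two hydrogens, and C1 has one hydrogen. The ethoxy group sits on C5, and its ethyl part lies outside the six reacting atoms.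

The other four bonds of the row change as well. C4-O2 rises to a double bond, C5-C1 rises to a double bond, N8-C4 drops to a double bond, and C1-C7 drops to a single bond. At the transition state the reacting atoms form a ring of six atoms.

The product is `CCO/[CH:5]=[CH:1]\[CH2:7][N:8]=[C:4]=[O:2]`, again an open chain and an isomer of the starting material. N8, C4 and O2 now make up an isocyanate group at one end of the chain, attached through N8 to C7. C7 is a methylene carbon between that group and C1. The ethoxy group stays on C5, which now has one hydrogen and is double-bonded to C1. As drawn, the ethoxy oxygen and C7 stand on the same side of that double bond, the (Z) form. C5 has stopped being a stereocentre, and the stereochemistry of the product lies in that double bond.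

48 reactions that we have computed ourselves make up a card of this reaction's class: each, as drawn, a [3,3]-sigmatropic rearrangement of an allylic cyanate or thiocyanate to an isocyanate or isothiocyanate, each with a path that joins its two ends; all of them are computed here along the path that forms the new stereogenic double bond in the (Z) form, and start from an allyl cyanate or allyl thiocyanate. At ωB97M-V/def2-TZVP//B3LYP-D3(BJ)/def2-SVP in the gas phase, all energies are electronic; a barrier counts from the minimum at the reactant end of the path. Eight of ten barriers of the card lie between 14.2 kcal/mol and 19.8 kcal/mol; the median is 17.6 kcal/mol. As an estimate for a member left out, the median of the others has a mean absolute error of 2.0 kcal/mol; for 67% of the members it lies within two kcal/mol. The card's estimate for this reaction, made without it, comes to 17.6 kcal/mol. Calculated, the barrier is 13.0 kcal/mol. Against the card's middle eight tenths this barrier lies under the span's lower end. The estimate came out 4.6 kcal/mol too high, a miss larger than the card's mean error of 2.0 kcal/mol. At the saddle point, N8-C7 measures 2.40 Å to 2.65 Å in eight of ten of the card's reactions, 2.56 Å by the card's estimate and 2.64 Å in the calculation; O2-C5 measures 1.97 Å to 2.13 Å in eight of ten of the card's reactions, 2.04 Å by the card's estimate and 2.13 Å in the calculation. As judged by how far its bonds have changed, the saddle point is early.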